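`C/[N:9]=[C:5](C)/[C:6](C)=[CH:3]\N`

Both reactants carry the same chain of four reacting atoms, C3, C6, C5 and N9. In the methyl member, `C/[N:9]=[C:5](C)/[C:6](C)=[CH:3]\N`, C3 bears an amino group and one hydrogen, C6 and C5 each bear a methyl group, and N9 bears a methyl group. In the amino member, `C[C:6](=[CH:3]/N)/[C:5](C)=[N:9]/N`, every one of these groups is the same except the one on N9, which is an amino group. The change therefore sits directly on an atom that takes up a new bond. Set beside the products, `C[N:9]1[C@@H:3](N)[C:6](C)=[C:5]1C` and `C[C:6]1=[C:5](C)[N:9](N)[C@@H:3]1N`, the drawn structures show what has to happen. C3-N9 forms, and a four-membered ring results. C6-C3 drops to a single bond, C5-C6 rises to a double bond, and C5-N9 drops to a single bond.

From the structures alone, the forecaster reasoned that a methyl group on N9 would do little to the imine double bond. It reasoned that the lone pair of an amino group would spread into that double bond and weaken it, so that the bond to be given up would be weaker from the beginning. The forecaster mistakenly thought that the same spreading would push electron density onto N9 (in a hydrazone it goes onto the carbon, C5), and hence that this nitrogen would attack C3 more readily. The forecaster also mistakenly pictured the amino-substituted nitrogen as more pyramidal in the reactant (an imine nitrogen is bent and cannot be pyramidal), so that on this picture the change of geometry needed should be smaller. Repulsion between the lone pairs of the two neighbouring nitrogens was expected to count mainly in the product. On balance the forecaster expected the amino member to have the lower barrier.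

A word on conventions: barriers are counted from the reactant as the data set optimised it on its own; unless something else is named they are given in electronic energy, in the gas phase, at B3LYP-D3/TZVP. The energies are the RGD1 data set's own, at B3LYP-D3/TZVP; the set assigned each saddle point to its reaction with a trained classifier and reports no path followed from any of them at a DFT level; bond orders and charges are ours, at B3LYP-D3(BJ)/def2-SVP on the data set's geometries. As to which member comes out below the other, the blind forecast that the amino member would have the lower barrier holds: the barrier in electronic energy at B3LYP-D3/TZVP in the gas phase (above the reactant as the data set optimised it on its own) for the methyl member, 47.7 kcal/mol, is higher than that for the amino member, 44.3 kcal/mol. For the size of the difference, the blind forecast of 2.0 kcal/mol for the gap by which the amino member would lie below the other, both barriers taken in electronic energy at B3LYP-D3/TZVP in the gas phase (above the reactant as the data set optimised it on its own), came out 1.4 kcal/mol too small, which counts as a hit. Stated from one member to the other, the barrier in electronic energy at B3LYP-D3/TZVP in the gas phase (above the reactant as the data set optimised it on its own) of the amino member lies 3.4 kcal/mol below that of the methyl member.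

The two saddle points can now be set side by side; in each, the reacting atoms form a ring of four atoms. On their position, the transition state is early in both members. For the product side of the step, the calculation finds that the reaction energy in electronic energy at B3LYP-D3/TZVP in the gas phase (between the molecules of the two sides, each as the data set optimised it on its own) for the methyl member, 22.7 kcal/mol, is lower than that for the amino member, 27.0 kcal/mol.

The charges come next, and the charges are IAO charges and the bond orders are of Wiberg's kind, in the IAO basis, at B3LYP-D3(BJ)/def2-SVP on the data set's geometries. The varied group stands on N9, and there the charge on N9 at the transition state of the amino member, -0.25 e, is more positive than that at the transition state of the methyl member, -0.36 e. The other atom of the new bond is C3, where the charge on C3 at the transition state of the methyl member, 0.12 e, is more positive than that at the transition state of the amino member, 0.06 e. Which charge on C3 goes with the lower barrier in this pair? In this pair the lower barrier in electronic energy at B3LYP-D3/TZVP in the gas phase goes with the less positive charge on C3 at the transition state.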